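The forecaster saw only the structures, the bonds that change, the level and the medium, and it saw no number of the calculation. The drawing is this: `C[C:2]#[N+:1][CH2-:5].C/[CH:7]=[CH:6]/[N+](=O)[O-]>>C[C:2]1=[N:1][CH2:5][C@@H:7](C)[C@@H:6]1[N+](=O)[O-]`. The step drawn here, read from left to right, is a 1,3-dipolar cycloaddition of a nitrile ylide to an alkene. Partner A is `[CH2-:5][N+:1]#[C:2]C`, which bears N1, C2 and C5, and partner B is `C/[CH:7]=[CH:6]/[N+](=O)[O-]`, which bears C6 and C7.

What can be read off the drawing with no calculation at all? Two bonds form, C2-C6 and C5-C7. The nitro group stands on C6 and a methyl group stands on C7. The product is a five-membered ring. The drawing is silent on the height of the barrier and on the shape of the saddle point, and those have to be reasoned towards.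

The forecaster reasoned that C7 should be the electrophilic site of partner B. It argued that attack there would place the negative charge on C6. It expected the nitro group to spread that charge. The forecaster concluded that the ylide carbon C5 should bond to C7. The forecaster judged partner A to be a high-lying dipole and partner B a strong acceptor, and it expected an excellent orbital match. The methyl group on C7 should raise the barrier only modestly. The barrier should therefore stay low. The forecaster concluded that the transition state should be early, because the barrier would be low and the dipole reactive. The forecaster guessed a figure for the barrier and for each of the two lengths.

What has to be established before anything else? There must be a saddle point, and the calculation finds one with a single imaginary frequency of 220i cm-1. How is that mode divided between the two forming bonds? Of the stretching of the two forming bonds in the imaginary mode, C5-C7 makes up 82%.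

Then the distances. The optimised structure has C2-C6 measuring 2.56 Å at the transition state; the forecast of 2.80 Å for C2-C6 proved 0.24 Å too long. The other forming bond shows C5-C7 measuring 2.48 Å. The forecast of 2.20 Å for C5-C7 proved 0.28 Å too short. What are these distances to be held against? The path ends with C2-C6 measuring 1.54 Å at the product end of the path and C5-C7 measuring 1.55 Å.

How much bond exists at such distances? By bond order is meant the Wiberg bond order in the IAO basis, by charge the IAO charge, at B3LYP-D3(BJ)/def2-SVP. At the saddle point the calculation shows C2-C6 with a bond order of 0.13 at the transition state and C5-C7 with a bond order of 0.24. The old frame of the partners needs checking as well, for C6-C7 drops to a single bond and N1-C2 drops from a triple to a double bond in the product. The same structure has C6-C7 with a bond order of 1.61 at the transition state and C5-N1 with a bond order of 1.39. C2-C6 has covered 12% of the way to its product bond order, and C5-C7 has covered 24% of the way to its product bond order. The two forming bonds have made 18% of their change in bond order on average. As to where the saddle point stands on the path, the blind forecast that the transition state would be early holds: the saddle point is early.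

Which frontier orbitals face each other across the two partners? Partner A has the HOMO of partner A at -5.3 eV at B3LYP-D3(BJ)/def2-SVP, and partner B has the LUMO of partner B at -2.4 eV at B3LYP-D3(BJ)/def2-SVP. The gap from the HOMO of partner A to the LUMO of partner B at B3LYP-D3(BJ)/def2-SVP, 2.9 eV, is smaller than the gap from the HOMO of partner B to the LUMO of partner A at B3LYP-D3(BJ)/def2-SVP, 7.8 eV. What has passed between the partners by this point? Partner A has given up 0.23 e of charge at the transition state, and partner B has taken up 0.23 e of charge at the transition state. At the nitrile carbon, the path starts with C2 with a charge of -0.05 e at the reactant end of the path, and the saddle point has C2 with a charge of 0.10 e at the transition state.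

What remains to be known is what the step costs. Energies are given in electronic energy with zero-point energy at ωB97M-V/def2-TZVP//B3LYP-D3(BJ)/def2-SVP in the gas phase and a barrier is counted from the separated molecules, unless something else is named. The approach takes 10.5 kcal/mol of electronic energy to distort partner A into its transition-state shape at B3LYP-D3(BJ)/def2-SVP in the gas phase. It also takes 3.9 kcal/mol of electronic energy to distort partner B into its transition-state shape at B3LYP-D3(BJ)/def2-SVP in the gas phase. Against these stands an electronic interaction energy of -19.0 kcal/mol between the two distorted partners at the transition state at B3LYP-D3(BJ)/def2-SVP in the gas phase. For the step as a whole, the calculation reports a -71.5 kcal/mol reaction energy between the separate, relaxed molecules of the two sides, in electronic energy with zero-point energy at ωB97M-V/def2-TZVP//B3LYP-D3(BJ)/def2-SVP in the gas phase.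

Two heights of the saddle point are still open. One is a 5.3 kcal/mol barrier above the complex of the two partners, in electronic energy with zero-point energy at ωB97M-V/def2-TZVP//B3LYP-D3(BJ)/def2-SVP in the gas phase. The other is a 0.5 kcal/mol barrier above the separated molecules, in electronic energy with zero-point energy at ωB97M-V/def2-TZVP//B3LYP-D3(BJ)/def2-SVP in the gas phase. The blind forecast of 4.5 kcal/mol for the barrier in electronic energy with zero-point energy above the separated molecules at ωB97M-V/def2-TZVP//B3LYP-D3(BJ)/def2-SVP in the gas phase proved 4.0 kcal/mol too high.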